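Look first at what stays the same in both reactions. The diene `CO[C:3]([CH:2]=[CH2:7])=[CH2:8]` meets a carbonyl partner, and you can read the whole event off the drawing: `CO[C:3]([CH:2]=[CH2:7])=[CH2:8].Clc1ccccc1[CH:5]=[O:6]>>CO[C:3]1=[CH:2][CH2:7][O:6][C@H:5](c2ccccc2Cl)[CH2:8]1`. C8-C5 forms and C7-O6 forms, and a six-membered ring closes. Read the drawn product as well: C3-C2 rises to a double bond, while C8-C3, C2-C7 and C5-O6 each drop to a single bond.

What differs? The group on C5. One member carries the 2-chlorophenyl group there. The other carries the acetoxymethyl group, as in `CC(=O)OC[CH:5]=[O:6]`. Where does that put the change? Directly on a reacting atom, you see, as C5 is the carbon that receives C8, and its neighbour O6 receives C7. This leaves you with two open questions. What does the swap do to the barrier? And do the two new bonds answer to it alike?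

Take the barrier. For the energies, what follows is electronic energy at ωB97M-V/def2-TZVP on geometries from B3LYP-D3(BJ)/def2-SVP in the gas phase, with each barrier counted from the separated molecules, wherever nothing else is named. In the calculation, going from the 2-chlorophenyl member to the acetoxymethyl member raises the barrier in electronic energy above the separated molecules at ωB97M-V/def2-TZVP//B3LYP-D3(BJ)/def2-SVP in the gas phase by 1.9 kcal/mol, from 19.2 kcal/mol to 21.1 kcal/mol.

Now go to the two transition states, and take the bonds one at a time. The group stands on C5. The bond to ask about next is C8-C5. How long is it? C8-C5 at the transition state of the 2-chlorophenyl member, 1.98 Å, is longer than that bond at the transition state of the acetoxymethyl member, 1.94 Å. For the next step you need a measure: the bond orders are of Wiberg's kind, in the IAO basis, at B3LYP-D3(BJ)/def2-SVP. How far has this bond come? The share of its change in bond order that C8-C5 has made at the transition state of the 2-chlorophenyl member, 53%, and that at the transition state of the acetoxymethyl member, 53%, are about the same.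

Now turn to C7-O6, the bond that ends on the neighbour of C5. What do you find for its length? C7-O6 at the transition state of the acetoxymethyl member, 2.27 Å, is longer than that bond at the transition state of the 2-chlorophenyl member, 2.06 Å. And its share of the change? The share of its change in bond order that C7-O6 has made at the transition state of the acetoxymethyl member, 23%, is smaller than that at the transition state of the 2-chlorophenyl member, 35%.

Within each member, which new bond has come further? C8-C5 is further along than C7-O6 at the transition state of the 2-chlorophenyl member, and C8-C5 is further along than C7-O6 at the transition state of the acetoxymethyl member. Where on the path does each saddle point stand? The transition state of the 2-chlorophenyl member is central, and the transition state of the acetoxymethyl member is early.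

Where does each reaction end? In the calculation, the reaction energy in electronic energy between the separate, relaxed molecules of the two sides at ωB97M-V/def2-TZVP//B3LYP-D3(BJ)/def2-SVP in the gas phase for the 2-chlorophenyl member, -27.1 kcal/mol, is higher than that for the acetoxymethyl member, -28.3 kcal/mol. Put one further pair of barriers beside the first pair: the barrier in electronic energy above the separated molecules at B3LYP-D3(BJ)/def2-SVP in the gas phase for the 2-chlorophenyl member, 14.1 kcal/mol, and that for the acetoxymethyl member, 13.7 kcal/mol, are about the same.

Does the C7-O6 distance go along with the barrier here?

In this pair the lower barrier in electronic energy above the separated molecules at ωB97M-V/def2-TZVP//B3LYP-D3(BJ)/def2-SVP in the gas phase goes with the shorter C7-O6 distance at the transition state.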